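`C/[N:4]=[C:7](\c1ccccc1Cl)[O:8][c:5]1ccccc1>>C[N:4]([C:7](c1ccccc1Cl)=[O:8])[c:5]1ccccc1`

`CC/[C:7](=[N:4]\C)[O:8][c:5]1ccccc1>>CC[C:7]([N:4](C)[c:5]1ccccc1)=[O:8]`

Read from left to right, both reactions drawn here are of one class: each is a Chapman rearrangement.

Common to the 2-chlorophenyl member and the ethyl member is the reacting core. In each, the starting molecule is an imidate: C7 carries a double bond to N4 and a single bond to O8, N4 bears a methyl group, and O8 bears an unsubstituted phenyl ring through its ring carbon C5. In both reactions C5-N4 forms and C5-O8 breaks, so the phenyl ring ends up on nitrogen. In the same step, O8-C7 rises to a double bond and C7-N4 drops to a single bond.

The one group that is changed stands on C7. In the 2-chlorophenyl member, C7 carries a benzene ring with a chlorine atom on the ring carbon adjacent to the point of attachment. In the ethyl member, C7 carries an ethyl group, bonded through its methylene carbon. C7 belongs to neither the bond that forms nor the bond that breaks; it is the neighbour of N4 and O8, the atoms that do take part in those bonds.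

Each product is a tertiary amide in which N4 bears the methyl group, the phenyl ring and the carbonyl carbon C7. That carbon retains the 2-chlorophenyl group in one product and the ethyl group in the other.

The kind of energy and the level stay the same throughout: electronic energy, at B3LYP-D3(BJ)/def2-SVP; the two barriers have one kind of zero: the reactant at its lowest located minimum; each structure is the one optimised in the gas phase, and the solvent model is laid on it by a single point; no lower barrier is named where the two lie within 1.0 kcal/mol.

In the gas phase, the 2-chlorophenyl member has a barrier of 40.9 kcal/mol and the ethyl member one of 40.5 kcal/mol; at 0.4 kcal/mol apart the two are too close to call.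

In a conductor-like polarizable continuum model of acetonitrile one finds a barrier of 39.9 kcal/mol for the 2-chlorophenyl member and of 38.3 kcal/mol for the ethyl member, a gap of 1.6 kcal/mol with the ethyl member as the lower.

Set against the gas phase, the conductor-like model of acetonitrile moves the 2-chlorophenyl member's barrier by -1.0 kcal/mol and the ethyl member's by -2.2 kcal/mol; the gap between the two, counted as the ethyl member's barrier less the 2-chlorophenyl member's, changes from -0.4 kcal/mol to -1.6 kcal/mol, by 1.2 kcal/mol.

For the 178 pairs counted in this class, which 132 reactions make up, barriers move by 2.1 kcal/mol in the median, gaps by 0.7 kcal/mol, each taken without its sign; in eight of ten pairs the gap moves by 1.6 kcal/mol at most; the order that is called in the gas phase, in 99 pairs, stands in the conductor-like model of acetonitrile in 77, is turned round in none and is too close to call in 22; this pair is among those counted.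

If a further pair of this class is in question, the gap in the conductor-like model of acetonitrile is estimated as the gap in the gas phase, plus or minus 1.6 kcal/mol in eight cases of ten; a single barrier is another matter: its median move, 2.1 kcal/mol, is at least twice the gap's, 0.7 kcal/mol; what is counted is how the change of medium carries through a pair, not the error of the continuum model.

The gap of this pair moves by 1.2 kcal/mol, which lies within the 1.6 kcal/mol of eight in ten; in the gas phase the two are too close to call; in the conductor-like model of acetonitrile the ethyl member has the lower barrier.

How often such an estimate holds was counted on some computed cases of the class; for further cases it may hold less often.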